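The forecaster had the drawn structures, the list of bonds that change, and the method; it had no energy, no distance and no bond order from the calculation. The starting material is `N#CC(N)=C(O)O`, written with labels as `N#[C:4][C:2](N)=[C:9](O)[OH:8]`. An alkene joins C2 and C9. C2 carries the amino group and the cyano carbon C4, while C9 carries two hydroxyl groups, one of them through O8. The products are `N[C:2]#[C:9]O` and `N#[C:4][OH:8]`. To get there, the hydroxyl oxygen O8 has to travel from C9 to the cyano carbon. O8-C4 forms, C2-C4 breaks, C9-O8 breaks, and C9-C2, drawn double in the starting material, is drawn triple in the alkyne product. The four reacting atoms C2, C4, O8 and C9 close a ring of four atoms at the transition state.

The forecaster reasoned that a four-centre shift of this kind should be costly. It pictured the oxygen having to approach the cyano carbon side-on while that carbon would still be tied to C2. It thought that the amino and hydroxyl groups would give up their conjugation with the alkene and the cyano group on the way to the alkyne. The forecaster judged the products to be poor ones, and it expected the step to cost energy overall. The forecaster concluded that the transition state should therefore come late and look like the products. It expected the bond from C2 to the cyano carbon to be stretched a long way at that point, and it expected the new bond from oxygen to the cyano carbon to be partly made but still long.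

Now to the optimised saddle point, starting with geometry. The new bond is the natural place to look, and the computed structure has an O8-C4 distance of 1.50 Å at the transition state, against an O8-C4 distance of 1.28 Å at the product end of the path. The blind forecast of 1.75 Å for O8-C4 at the transition state was 0.25 Å too long. The bond that holds the cyano group on the alkene comes next: the calculation starts from a C2-C4 distance of 1.43 Å at the reactant end of the path and reaches a C2-C4 distance of 1.52 Å at the transition state. For this distance, the forecast of 2.20 Å for C2-C4 was 0.68 Å too long. The third bond of the ring is the one from C9 to the migrating oxygen, which goes from a C9-O8 distance of 1.35 Å at the reactant end of the path to a C9-O8 distance of 2.05 Å at the transition state.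

Distances alone do not say how far each bond has come, and bond orders help here; charges are IAO charges and bond orders are Wiberg bond orders in the IAO basis, at B3LYP-D3(BJ)/def2-SVP. In these terms C9-O8 stands at 70% of its change in bond order at the transition state, and O8-C4 stands at 60% of its change in bond order. For the cyano bond, C2-C4 stands at 20% of its change in bond order. Over the whole ring, on average the three forming and breaking bonds stand at 50% of their change in bond order. As to where the saddle point sits on the path, the blind forecast that the transition state would be late does not hold: the saddle point is central. On the course of the path itself, the path runs in two stages through a single transition state, with no minimum between them.

What remains is the height of the climb. A word on bookkeeping: barriers are counted from the minimum at the reactant end of the path; unless something else is named they are given in electronic energy, in the gas phase, at ωB97M-V/def2-TZVP//B3LYP-D3(BJ)/def2-SVP. For this four-membered ring the computed result is a 93.9 kcal/mol barrier in electronic energy above the minimum at the reactant end of the path at ωB97M-V/def2-TZVP//B3LYP-D3(BJ)/def2-SVP in the gas phase. The blind forecast of 70.0 kcal/mol for the barrier in electronic energy above the minimum at the reactant end of the path at ωB97M-V/def2-TZVP//B3LYP-D3(BJ)/def2-SVP in the gas phase was 23.9 kcal/mol too low.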